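In `C[S@@:8]([CH2:1][C:5](Cl)=[CH2:4])=[N:6]C(=O)C1CCCC1>>C[S:8][N:6](C(=O)C1CCCC1)[CH2:4][C:5](Cl)=[CH2:1]`, sulfur S8 carries a methyl group, the methylene carbon C1 and a double bond to N6, and it is drawn with a defined configuration. N6 carries a cyclopentanecarbonyl group, a carbonyl with a five-membered carbon ring on it. C1 is joined to C5, which bears a chlorine and a double bond to the terminal methylene C4. C1 and C4 each have two hydrogens, and the only substituent on this three-carbon chain is the chlorine on its central carbon C5. As drawn, from left to right, this step is a [2,3] rearrangement of an allyl sulfilimine to an N-allyl sulfenamide. C1-S8 breaks, and C4-N6 forms as the new bond. Within the chain, C4-C5 drops to a single bond and C5-C1 rises to a double bond. In the product `[CH2:1]=[C:5](Cl)[CH2:4][N:6]([S:8]C)C(=O)C1CCCC1`, N6 bears S8, the acyl group and the methylene C4, and it is joined to sulfur by a single bond. S8 now bears the methyl group and N6, while C1 is the terminal methylene of the new alkene. Barriers from the reactant at its lowest located minimum, in electronic energy, in the gas phase, on geometries optimised at B3LYP-D3(BJ)/def2-SVP. 24.0 kcal/mol at M06-2X/def2-TZVP, 25.0 kcal/mol at ωB97M-V/def2-TZVP: this step's barrier moves by +1.0 kcal/mol between the two. That move has a median of +1.3 kcal/mol in its class (70 steps computed alike) and runs from +0.8 kcal/mol to +1.7 kcal/mol in eight of ten: this step lies inside that span. On a next step computed alike the M06-2X/def2-TZVP barrier and the class's median together estimate the barrier that ωB97M-V/def2-TZVP would give, allowance 0.5 kcal/mol: no fewer than eight of ten counted steps lay within the allowance. Before anything is added, this step's two barriers stand 1.0 kcal/mol apart; counting the median in, the sum is 25.3 kcal/mol, the distance 0.3 kcal/mol: within the allowance. This step does not belong to the 70 steps counted.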